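Here is the line you get, the same one the forecaster got: `CC/[CH:8]=[N+:2](/C)[CH2-:7].c1cncc([C:5]#[CH:4])c1>>CC[C@@H:8]1[N:2](C)[CH2:7][C:5](c2cccnc2)=[CH:4]1`. The forecaster thought at once of a dipole with high-lying filled orbitals. The step drawn here, read from left to right, is a 1,3-dipolar cycloaddition of an azomethine ylide to an alkyne. Partner A is `[CH2-:7]/[N+:2](C)=[CH:8]\CC`, which bears N2, C7 and C8, and partner B is `[CH:4]#[C:5]c1cccnc1`, which bears C4 and C5.

Read the atoms off before going on, and do it slowly. In partner A, N2 sits between C7 and C8, and it carries a methyl group and the formal positive charge. C7 carries the formal negative charge. C8 carries an ethyl group and a double bond to N2. In partner B, C4 is the terminal carbon of the alkyne and C5 carries the pyridyl group. Which bonds must form? Two bonds form, C8-C4 and C7-C5, and they close a five-membered ring that holds N2. C8-N2 drops to a single bond, and the product keeps a double bond between C4 and C5.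

What would the forecaster make of all that? It reasoned that the pyridyl group would pull down the empty orbital of the alkyne. The forecaster argued that this pull would concentrate the electrophilic character on C4. The ethyl group on C8 was thought, probably mistakenly, to enlarge the filled-orbital coefficient at that carbon, though an alkyl donor usually shifts that orbital towards the far carbon, C7. So the forecaster expected C8-C4 to be the shorter of the two forming bonds at the transition state, with C7-C5 the longer. The forecaster judged that this match of filled and empty orbitals would keep the barrier down, and it guessed a figure on that match. The forecaster concluded that the transition state would be early, with both forming bonds still long.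

Now you turn to the calculation. What follows is electronic energy at M06-2X/def2-TZVP on geometries from B3LYP-D3(BJ)/def2-SVP in the gas phase wherever nothing else is named, with each barrier counted from the separated molecules. How many stages does the path have? The path runs in one stage. And what is the energy of the whole step? Here the calculation arrives at a -81.5 kcal/mol reaction energy in electronic energy between the separate, relaxed molecules of the two sides at M06-2X/def2-TZVP//B3LYP-D3(BJ)/def2-SVP in the gas phase.

Now the climb itself, which you should always read with its starting point in mind. Two numbers describe it, and the first is a barrier in electronic energy above the complex of the two partners at M06-2X/def2-TZVP//B3LYP-D3(BJ)/def2-SVP in the gas phase that comes to 4.6 kcal/mol. The second is a barrier in electronic energy above the separated molecules at M06-2X/def2-TZVP//B3LYP-D3(BJ)/def2-SVP in the gas phase that comes to 1.2 kcal/mol. The blind forecast of 8.0 kcal/mol for the barrier in electronic energy above the separated molecules at M06-2X/def2-TZVP//B3LYP-D3(BJ)/def2-SVP in the gas phase lies 6.8 kcal/mol over the calculated value.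

What does it cost each partner to take on its shape at the saddle point? The electronic distortion energy of partner A at B3LYP-D3(BJ)/def2-SVP in the gas phase, 5.6 kcal/mol, and that of partner B, 4.7 kcal/mol, are about the same. And what do the two get back from each other? Next comes an electronic interaction energy of -13.5 kcal/mol between the two distorted partners at the transition state at B3LYP-D3(BJ)/def2-SVP in the gas phase.

Now the frontier orbitals of the separate partners, which you can line up for yourself. Partner A has the HOMO of partner A at -4.1 eV at B3LYP-D3(BJ)/def2-SVP and the LUMO of partner A at 0.1 eV at B3LYP-D3(BJ)/def2-SVP. Partner B has the HOMO of partner B at -6.9 eV at B3LYP-D3(BJ)/def2-SVP and the LUMO of partner B at -1.5 eV at B3LYP-D3(BJ)/def2-SVP. Set across each other, the gap from the HOMO of partner B to the LUMO of partner A at B3LYP-D3(BJ)/def2-SVP, 6.9 eV, is larger than the gap from the HOMO of partner A to the LUMO of partner B at B3LYP-D3(BJ)/def2-SVP, 2.6 eV.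

Charges and bond orders need a definition: the bond orders are of Wiberg's kind, in the IAO basis and the charges are IAO charges, at B3LYP-D3(BJ)/def2-SVP. So count the electrons at the saddle point. Partner A has given up 0.20 e of charge at the transition state, and partner B has taken up 0.20 e of charge at the transition state.

What about the geometry there? Take the new bond at C8 and C4 to begin with. The optimised structure has a C8-C4 distance of 2.41 Å at the transition state. The forecast of 2.22 Å for C8-C4 is 0.19 Å shorter than the calculated value. Now the other new bond, the one joining C7 to C5. Here the structure has a C7-C5 distance of 2.68 Å. The forecast of 2.40 Å for C7-C5 is 0.28 Å shorter than the calculated value. Side by side, C7-C5 at the transition state, 2.68 Å, is longer than C8-C4, 2.41 Å. For scale, the product has a C8-C4 distance of 1.50 Å at the product end of the path and a C7-C5 distance of 1.51 Å.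

Lengths are one measure, and bond orders are another. How far have the electrons moved between the atoms? For the new bonds you find a bond order of 0.23 for C8-C4 at the transition state and a bond order of 0.14 for C7-C5. The bonds already present in the partners show a bond order of 1.31 for C8-N2, a bond order of 2.59 for C4-C5 and a bond order of 1.37 for C7-N2. Alongside these comes a synchronicity of 0.77 at the transition state. Now put the new bonds on a scale from reactant to product. C8-C4 has made 19% of its change in bond order at the transition state, and C7-C5 has made 12% of its change in bond order. The two forming bonds have made 16% of their change in bond order on average.

One question remains for you, and it concerns the look of the saddle point. The blind forecast that the transition state would be early holds: this is an early transition state.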